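Let me read the drawing. `F[C:2](F)(F)[S@+:5]([CH2-:6])[CH2:4][CH3:8]>>F[C:2](F)(F)[S:5][CH3:6].[CH2:4]=[CH2:8]` is the trifluoromethyl member. S5 carries three carbon groups: the methylene end C6 with its formal negative charge, the ethyl chain through C4, and the trifluoromethyl group through C2. S5 itself bears a formal positive charge. C8 is the end of the ethyl chain, and it holds H8. The 4-nitrophenyl member, `[CH2-:6][S@@+:5]([CH2:4][CH3:8])[c:2]1ccc([N+](=O)[O-])cc1`, swaps the group on S5 and nothing else. Its ring carbon C2 stands where the trifluoromethyl carbon stood.

Now what must happen. H8-C8 breaks. H8-C6 forms. C4-S5 breaks. The products in the trifluoromethyl case are the thioether `[CH3:6][S:5][C:2](F)(F)F` and ethylene, `[CH2:4]=[CH2:8]`. The varied group sits on S5, an atom that gives up a bond, and S5 is bonded to C6, the atom that takes H8.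

What would that group do? The forecaster reasoned that the trifluoromethyl group would pull density strongly toward itself and stabilize the carbanion on C6. The forecaster reasoned that such a carbanion would be a weaker base, and that taking the proton from C8 would cost more. The forecaster expected the lone pair returning to S5 in the 4-nitrophenyl member to spread into the ring at the transition state. That should stabilize the transition state selectively. The forecaster concluded that the 4-nitrophenyl member would have the lower barrier and named a size for the gap.

The level is ωB97M-V/def2-TZVP//B3LYP-D3(BJ)/def2-SVP in the gas phase and the energies are given in electronic energy, unless something else is named; a barrier is counted from the reactant at its lowest located minimum. The blind forecast that the 4-nitrophenyl member would have the lower barrier holds: the barrier in electronic energy above the reactant at its lowest located minimum at ωB97M-V/def2-TZVP//B3LYP-D3(BJ)/def2-SVP in the gas phase for the 4-nitrophenyl member, 20.6 kcal/mol, is lower than that for the trifluoromethyl member, 21.9 kcal/mol. On the size of the gap: the blind forecast of 3.0 kcal/mol for the gap by which the 4-nitrophenyl member would lie below the other, both barriers taken in electronic energy above the reactant at its lowest located minimum at ωB97M-V/def2-TZVP//B3LYP-D3(BJ)/def2-SVP in the gas phase, came out 1.7 kcal/mol too large, which counts as a hit. In the calculation, the barrier in electronic energy above the reactant at its lowest located minimum at ωB97M-V/def2-TZVP//B3LYP-D3(BJ)/def2-SVP in the gas phase of the 4-nitrophenyl member lies 1.3 kcal/mol below that of the trifluoromethyl member.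

Now I go to the two transition states. Bond orders are Wiberg bond orders in the IAO basis, at B3LYP-D3(BJ)/def2-SVP. The varied group stands on S5. The bond to ask about next is C4-S5. The share of its change in bond order that C4-S5 has made at the transition state of the trifluoromethyl member, 54%, is larger than that at the transition state of the 4-nitrophenyl member, 48%. At the transition state of the trifluoromethyl member, H8-C6 is less advanced than C4-S5, and at the transition state of the trifluoromethyl member, C4-S5 is further along than H8-C8. At the transition state of the 4-nitrophenyl member, H8-C6 is less advanced than C4-S5, and at the transition state of the 4-nitrophenyl member, H8-C8 is less advanced than C4-S5.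

I turn to H8, the atom in transit between C8 and C6. At the transition state of the trifluoromethyl member, H8-C8 and H8-C6 are about equally far along. H8-C8 and H8-C6 are about equally far along at the transition state of the 4-nitrophenyl member. Then I compare the remaining measures of the two saddle points. The two members are about the same in the mean share of their change in bond order that the three forming and breaking bonds have made, the share of its change in bond order that H8-C6 has made, the share of its change in bond order that H8-C8 has made and the synchronicity, all at the transition state.

Where on the path do they stand? The transition state is early in both members. And where does the step end? The reaction energy in electronic energy between the separate, relaxed molecules of the two sides at ωB97M-V/def2-TZVP//B3LYP-D3(BJ)/def2-SVP in the gas phase for the trifluoromethyl member, -27.7 kcal/mol, and that for the 4-nitrophenyl member, -27.9 kcal/mol, are about the same.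

A last pair of barriers remains. The trifluoromethyl member has a barrier of 13.3 kcal/mol in electronic energy above the reactant at its lowest located minimum at B3LYP-D3(BJ)/def2-SVP in the gas phase for the trifluoromethyl member. The 4-nitrophenyl member has a barrier of 12.3 kcal/mol in electronic energy above the reactant at its lowest located minimum at B3LYP-D3(BJ)/def2-SVP in the gas phase for the 4-nitrophenyl member.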